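Trust nothing yet but the drawing: `COC(=O)[N:9]=[N+:3]=[N-:5].O=[N+]([O-])[CH:6]=[CH2:8]>>COC(=O)[N:9]1[N:3]=[N:5][CH2:8][C@@H:6]1[N+](=O)[O-]`.

On the left, N9 carries the methoxycarbonyl group and is bonded to N3, and N3 is bonded to the terminal nitrogen N5, which bears nothing else. In the second partner C6 carries the nitro group and one hydrogen, while C8 is a methylene end, bonded to C6 by the double bond. So each new bond joins an end of the three-nitrogen chain to an end of the alkene: N9 goes to the carbon with the nitro group, N5 to the methylene end. Two bonds form, N9-C6 and N5-C8. The product holds a ring of five atoms. In that ring the methoxycarbonyl group stands on N9, and the nitro group on the neighbouring C6. N3 forms no new bond and stands between N9 and N5 in the ring. N9-N3 drops to a single bond, and so does C6-C8. As drawn, from left to right, this step is a 1,3-dipolar cycloaddition of an azide to an alkene.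

Drawn lines carry no energy and no distances. Terms, then, for what the calculation adds: what follows is electronic energy at B3LYP-D3(BJ)/def2-SVP in the gas phase, with each barrier counted from the complex of the two partners, wherever nothing else is named. Also, by bond order is meant the Wiberg bond order in the IAO basis.

Take the atoms that must meet: N9 and C6, N5 and C8. How far apart are they, and at what energy, near the start of the stretch? Once 3% of the stretch of the path in which the bonds change lies behind, the electronic energy at B3LYP-D3(BJ)/def2-SVP in the gas phase has come to 9.8 kcal/mol above the complex of the two partners; N9-C6 measures 2.53 Å (bond order 0.05), N5-C8 measures 2.60 Å (0.06).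

A sceptic wants the top of the climb located, by place and by height. Where does the transition state lie? The transition state is reached at 47% of the stretch of the path in which the bonds change. How far have the bond changes come by then? Judged by how far the bond changes have come at the transition state, 37% on average (under 40% early, over 60% late), the transition state is early; the per cent of the stretch says where it lies on the way, which is another measure. And how high is it? The calculation gives a barrier of 21.2 kcal/mol at B3LYP-D3(BJ)/def2-SVP in the gas phase, in electronic energy, above the complex of the two partners. Beside that stands a barrier of 25.7 kcal/mol at ωB97M-V/def2-TZVP//B3LYP-D3(BJ)/def2-SVP in the gas phase, in electronic energy, above the complex of the two partners. The path runs in one stage.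

Back to the same two pairs, N9 with C6 and N5 with C8. What do they show near the close of the stretch? Once 96% of the stretch of the path in which the bonds change lies behind, the electronic energy at B3LYP-D3(BJ)/def2-SVP in the gas phase has come to 10.8 kcal/mol below the complex of the two partners; N9-C6 measures 1.57 Å (bond order 0.91), N5-C8 measures 1.52 Å (0.96).

The point at 96% of that stretch is not the path's end: its energy stands 10.4 kcal/mol above the minimum at the product end of the path. The calculation gives a reaction energy of -21.2 kcal/mol at B3LYP-D3(BJ)/def2-SVP in the gas phase, in electronic energy, between the minima at the two ends of the path.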